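Start with the reactant, `CC[n:2]1[n:1][c:9](-c2ccccc2)[o:7][c:3]1=O`, and read what it carries before anything moves. What sits on the reacting atoms? You find an ethyl group on N2, a phenyl group on C9, and an oxygen outside the ring, double-bonded to C3. N1 and O7 carry no substituent at all: each has its two ring neighbours and nothing further. So the ethyl group stands next to the carbonyl carbon C3, and the phenyl group stands next to both N1 and O7. Now look at the whole reaction, with its labels: `CC[n:2]1[n:1][c:9](-c2ccccc2)[o:7][c:3]1=O>>CC[N-:2][N+:1]#[C:9]c1ccccc1.O=[C:3]=[O:7]`. The step drawn here, read from left to right, is a loss of carbon dioxide from a 1,3,4-oxadiazol-2(3H)-one to a nitrile imine.

What kind of ring are you looking at? Count round the reactant's ring and you get five atoms: two nitrogens, two carbons and one oxygen. Which bonds have to go? Follow the labels. O7 starts out bound to C3 and to C9, and on the right it is bound to C3 alone, so C9-O7 breaks. C3 starts out bound to N2, and on the right its two neighbours are both oxygens, so N2-C3 breaks. That makes two bonds that break, in two different places on the ring, and no bond forms between atoms that were apart.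

What becomes of the ring's atoms? One fragment is carbon dioxide, `O=[C:3]=[O:7]`, built from C3, O7 and the carbonyl oxygen. C3-O7 rises to a double bond there. The other fragment is `CC[N-:2][N+:1]#[C:9]c1ccccc1`, a chain of C9, N1 and N2. C9-N1 is drawn there as a triple bond, with the phenyl group still on C9. N1 bears a positive formal charge and N2 a negative one, and the ethyl group stays on N2. The two charges cancel, so this product is neutral overall, as the reactant is.

So you have two breaking bonds and one path from the ring to the two fragments. Where on that path does the saddle point lie, and where does this step stand among its like?

At B3LYP-D3(BJ)/def2-SVP in the gas phase: electronic energies, counted from the minimum at the reactant end of the path; a bond's progress is the share made of its change in Wiberg bond order between the path's two ends. 54.4 kcal/mol up to the saddle point, +42.8 kcal/mol from end to end of the path. At the saddle point C9-O7 measures 2.48 Å (bond order 0.11) and N2-C3 measures 1.66 Å (bond order 0.63). There the two breaking bonds have come 68% of their way on the mean; in its class, 89 steps computed alike, the median is 70% and eight of ten lie between 68% and 70%: this step lies at the lower edge of that span, within a point of its end. Up to a reaction energy of +38.3 kcal/mol, their median, these steps make up the less uphill half, with saddle points at a median of 70%; the other half at 69%: within a point of each other: in this class the two halves do not part; this step is of the more uphill half. Beside two other classes computed alike, from the most downhill on, each with its median reaction energy and the median of how far the bonds have come at its saddle points: a 1,3-dipolar cycloaddition of a nitrile ylide to a nitrile, 32 steps: -57.0 kcal/mol, 23%; a 1,3-dipolar cycloaddition of a diazo compound to a thiocarbonyl group, 49 steps: -23.1 kcal/mol, 31%; this step's class, 89 steps: +38.3 kcal/mol, 70%. Of every 100 steps of this step's class 99 have the bond in C9-O7's place further along at the saddle point, 0 the one in N2-C3's place, and in 1 the two are level or no call can be made; in this step C9-O7 is the further along. In this step's class the bonds have come within 2 points of the class's median in eight of ten or more of the steps: so much to allow for on a next step of the class.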